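`N[CH:1]=[O:3].C=[C:9](N)[NH2:2]`

Which bonds among C1, N2, O3 and C9 have to be made and broken in `N[CH:1]=[O:3].C=[C:9](N)[NH2:2]>>C=[C:9](N)[O:3][CH:1](N)[NH2:2]`? This step is classed by the bonds that change in it: a carbon-nitrogen bond forms, a carbon-oxygen bond forms, a carbon-nitrogen bond breaks and a carbon-oxygen double bond becomes a single bond; the other members are steps that start from two molecules, taken from a public data set and computed anew, that share this pattern. In the steps of one class the same bonds change and the same ones share an atom; the members have at most 10 non-hydrogen atoms.

What are the two molecules? The one on the left is formamide. Its carbon C1 carries a hydrogen, an amino group and a double bond to O3. The one on the right is 1,1-diaminoethene. Its carbon C9 carries a double bond to a methylene end and two amino groups, and the nitrogen of one of these amino groups is the labelled N2. Both molecules are neutral and open-chained as drawn.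

What happens to N2? C1-N2 forms and C9-N2 breaks, which takes this nitrogen from C9 over to C1.

What happens to O3? C9-O3 forms, and C1-O3 drops to a single bond.

Which atoms make up the ring at the saddle point? The reacting atoms C1, N2, C9 and O3 form a ring of four atoms there, with each edge of it one of the four bonds that change.

What is new in the product? O3 is now an ether oxygen that joins C1 to C9. C1 now bears a hydrogen, O3 and two amino groups, one of them through N2. C9 now bears O3 in the place of N2.

In this class two molecules meet at the saddle point; its barriers here are measured from the separated molecules, at B3LYP-D3(BJ)/def2-SVP, on that level's own geometries and harmonic frequencies, each gas ideal at 1 atm, 298.15 K. To the electronic barrier are added the changes in zero-point energy and thermal enthalpy and the entropy term, which is minus the temperature times the change in entropy. In free energy the barrier of this step reads 75.0 kcal/mol, in electronic energy 61.1 kcal/mol: they differ by the correction, +13.9 kcal/mol. By itself the entropy term is +13.3 kcal/mol: two molecules that moved freely are one unit at the saddle point, and that motion is now vibration. 120 steps counted for the class: a median correction of +14.0 kcal/mol, four in five between +11.8 kcal/mol and +15.4 kcal/mol; this step's correction lies inside that range. For a further step of the class: its electronic barrier plus 14.0 kcal/mol, margin 2.2 kcal/mol: enough in at least four of five counted steps. The rule's answer for this step is 75.1 kcal/mol, the calculated barrier 75.0 kcal/mol; they part by 0.1 kcal/mol: inside the margin.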